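`N=[C:1](N)[NH2:9].C/[CH:4]=[CH:8]/C`

Four atoms make up the ring at the saddle point: C1, N9, C8 and C4. The two starting molecules are `N=[C:1](N)[NH2:9]`, whose central carbon C1 carries the amino nitrogen N9, and the alkene `C/[CH:4]=[CH:8]/C`, whose two middle carbons are C4 and C8. Written with labels, the step is `N=[C:1](N)[NH2:9].C/[CH:4]=[CH:8]/C>>[H]/N=[C:1](/N)[CH:4](C)[CH:8](C)[NH2:9]`.

Reading the structures, the amino group and the rest of the guanidine end up on neighbouring carbons of the former alkene. C4-C1 forms and C8-N9 forms, while C1-N9 breaks. C8-C4 drops to a single bond. The product `[H]/N=[C:1](/N)[CH:4](C)[CH:8](C)[NH2:9]` is an open chain in which C1 is attached to C4 and N9 to C8. All of this happens in the same step, through one saddle point.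

For somebody who wants to use such a number, the questions are practical ones. How high is the barrier for this step? And what does the figure become when other levels are applied to the same optimised structures? A convention comes in at this point: barriers are counted from the separated molecules; unless something else is named they are given in electronic energy, in the gas phase, at B3LYP-D3(BJ)/def2-SVP.

The shifts come ahead of the barriers themselves. Within the geometry's own level there is one term that can be taken out separately: at B3LYP-D3(BJ)/def2-SVP, in electronic energy, the D3(BJ) dispersion term lowers the barrier, counted from the separated molecules, by 7.9 kcal/mol. Next comes a single-point level: set against B3LYP-D3(BJ)/def2-SVP, M06-2X/def2-TZVP//B3LYP-D3(BJ)/def2-SVP raises the barrier, counted from the separated molecules, by 5.7 kcal/mol, both in electronic energy in the gas phase. For the remaining level the calculation says that, set against B3LYP-D3(BJ)/def2-SVP, ωB97M-V/def2-TZVP//B3LYP-D3(BJ)/def2-SVP raises the barrier, counted from the separated molecules, by 4.9 kcal/mol, both in electronic energy in the gas phase.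

Now the barriers, level by level, for this one saddle point: the barrier in electronic energy above the separated molecules in the gas phase, always with the saddle point and the minima on both sides as optimised at B3LYP-D3(BJ)/def2-SVP, comes to 59.9 kcal/mol at B3LYP-D3(BJ)/def2-SVP, 67.8 kcal/mol at B3LYP/def2-SVP, 65.6 kcal/mol at M06-2X/def2-TZVP and 64.8 kcal/mol at ωB97M-V/def2-TZVP.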